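Start with what is drawn. The reactant is `C=C(O)[NH:9][CH:1]=[C:6]=N`. N9 carries three things: the hydrogen H9, a vinyl group that bears a hydroxyl on the carbon joined to N9, and the carbon C1. C1 is doubly bonded to C6, and C6 is doubly bonded again to a terminal nitrogen that has one hydrogen of its own. The product is `[H]/N=[CH:6]/[CH:1]=[N:9]/C(=C)O`. H9 has moved from nitrogen to carbon. N9-H9 breaks and C6-H9 forms. C1-N9 rises to a double bond, and C1-C6 drops to a single bond. H9 starts on N9 and ends on C6, with C1 between them, so the reacting atoms N9, C1, C6 and H9 close a ring of four atoms at the transition state. No second molecule is drawn that might carry the hydrogen across.

What would one say from the structures alone? The forecaster reasoned that an unassisted shift through such a ring should be costly. It thought the lone pair on N9 and the central carbon C6 would help the transfer, and it thought the enol group on N9 would spread charge, so it expected a figure below that of a carbon-to-carbon shift. The forecaster argued that the ring would keep the hydrogen about equally distant from N9 and C6, so it expected a central transition state. It reasoned that N9-H9 would loosen before C6-H9 took hold, since the lone pair on N9 would turn into the new double bond to C1 as the hydrogen left. The forecaster pictured a single transition state that would join reactant and product with nothing in between.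

Now the path itself, with two conventions settled beforehand: what follows is electronic energy at B3LYP-D3(BJ)/def2-SVP in the gas phase wherever nothing else is named, with each barrier counted from the minimum at the reactant end of the path, and bond orders are Wiberg bond orders in the IAO basis.

Look at where H9 stands between its two partners on the reactant side of the stretch: 27% into the stretch of the path in which the bonds change, the electronic energy at B3LYP-D3(BJ)/def2-SVP in the gas phase stands at 50.5 kcal/mol above the minimum at the reactant end of the path; C6-H9 is 2.02 Å long (bond order 0.12), N9-H9 is 1.05 Å long (0.74).

The next thing to find is the top. In the calculation, the transition state lies at 52% of the stretch of the path in which the bonds change. The climb to it comes out as a barrier of 53.5 kcal/mol in electronic energy above the minimum at the reactant end of the path at B3LYP-D3(BJ)/def2-SVP in the gas phase. A single-point energy on the same geometry gives a barrier of 53.5 kcal/mol in electronic energy above the minimum at the reactant end of the path at ωB97M-V/def2-TZVP//B3LYP-D3(BJ)/def2-SVP in the gas phase. On the height, the blind forecast of 38.0 kcal/mol for the barrier in electronic energy above the minimum at the reactant end of the path at B3LYP-D3(BJ)/def2-SVP in the gas phase came out 15.5 kcal/mol too low. As for the place of the saddle point, the blind forecast that the transition state would be central does not hold: judged by how far the bond changes have come, the transition state is early.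

Which of the two bonds to H9 moves when? N9-H9 reaches half of its change at 57% of the stretch of the path in which the bonds change, and C6-H9 reaches half of its change at 60% of that stretch. The blind forecast that N9-H9 would change before C6-H9 along the path does not hold: along the path N9-H9 and C6-H9 change together.

What remains is the product side, where the thing to watch is how the former H9 sits on C6 and what is left of its tie to N9: 95% into the stretch of the path in which the bonds change, the electronic energy at B3LYP-D3(BJ)/def2-SVP in the gas phase stands at 10.8 kcal/mol above the minimum at the reactant end of the path; C6-H9 is 1.17 Å long (bond order 0.84), N9-H9 is 1.79 Å long (0.05).

Regarding the number of stages on the way, the blind forecast that the path would run in one stage holds: the path has a single stage.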